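Let us put the two molecules on the board and read them. The first is `COC(=O)[N-:7]/[N+:9](C)=[N:4]/C`, a chain of three nitrogens. At one end sits N7, which carries the formal negative charge and a methoxycarbonyl group. In the middle sits N9, with the formal positive charge and a methyl group. At the other end sits N4, with its own methyl group and a double bond to N9. The second molecule is `CO[C:8]#[CH:3]`, a carbon-carbon triple bond with a methoxy group on C8 and a hydrogen on C3. We have two ends on the chain and two ends on the triple bond, so a ring of five atoms can close: N7, N9, N4 and the two carbons. The question is which end meets which.

There are two ways to turn the alkyne. Path 1 is `COC(=O)[N-:7]/[N+:9](C)=[N:4]/C.CO[C:8]#[CH:3]>>COC(=O)[N:7]1[N:9](C)[N:4](C)[CH:3]=[C:8]1OC`: N4-C3 forms and N7-C8 forms, which puts the methoxy carbon on the nitrogen that bears the methoxycarbonyl group. Path 2 is `COC(=O)[N-:7]/[N+:9](C)=[N:4]/C.CO[C:8]#[CH:3]>>COC(=O)[N:7]1[N:9](C)[N:4](C)[C:8](OC)=[CH:3]1`: N4-C8 forms and N7-C3 forms, which puts the methoxy carbon on N4. In both products N4-N9 drops to a single bond, and the carbon-carbon triple bond becomes a double bond.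

What might the structures alone tell us? The forecaster reasoned that the methoxy oxygen would push electron density onto C3, leaving C8 as the electrophilic end. It reasoned that N4 would be the electron-poor end of the chain beside the cationic N9. The forecaster expected that C3 would pair with N4 and C8 with the anionic N7. It judged that path 2 would reverse that match and place the positive character on C8 beside an electron-poor N4. It thought that electronics would decide between the two orientations. The forecaster expected that path 1 would have the lower barrier. It guessed a definite size for the gap as well.

The level is ωB97M-V/def2-TZVP//B3LYP-D3(BJ)/def2-SVP in the gas phase and the energies are given in electronic energy, unless something else is named; a barrier is counted from the separated molecules. The blind forecast that path 1 would have the lower barrier does not hold: the barrier in electronic energy above the separated molecules at ωB97M-V/def2-TZVP//B3LYP-D3(BJ)/def2-SVP in the gas phase on path 2, 12.0 kcal/mol, is lower than that on path 1, 14.8 kcal/mol. As for the size of the gap, the blind forecast of 3.0 kcal/mol for the gap by which path 1 would lie below the other, both barriers taken in electronic energy above the separated molecules at ωB97M-V/def2-TZVP//B3LYP-D3(BJ)/def2-SVP in the gas phase, came out 5.8 kcal/mol too large.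

Let us now walk each path to its transition state and see what has happened to the bonds. Bond orders are Wiberg bond orders in the IAO basis and charges are IAO charges, at B3LYP-D3(BJ)/def2-SVP. N4-C3 has made 35% of its change in bond order at the transition state of path 1, and N7-C8 has made 22% of its change in bond order. The other orientation gives its own pair of figures: N4-C8 has made 28% of its change in bond order at the transition state of path 2, and N7-C3 has made 27% of its change in bond order. At the transition state of path 2, N4-C8 and N7-C3 are about equally far along. The transition state is early in both paths.

We write the gap between the two barriers next to the fork. The barrier in electronic energy above the separated molecules at ωB97M-V/def2-TZVP//B3LYP-D3(BJ)/def2-SVP in the gas phase of path 1 lies 2.8 kcal/mol above that of path 2. With this gap on the board, path 2 is favoured over path 1, of the paths computed. For the same two saddle points, the barrier in electronic energy above the separated molecules at B3LYP-D3(BJ)/def2-SVP in the gas phase on path 2, 5.4 kcal/mol, is lower than that on path 1, 6.5 kcal/mol. What of the rings at the end of each path? The reaction energy in electronic energy between the separate, relaxed molecules of the two sides at ωB97M-V/def2-TZVP//B3LYP-D3(BJ)/def2-SVP in the gas phase on path 1, -69.7 kcal/mol, is higher than that on path 2, -73.1 kcal/mol.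

Last, the charges at the two saddle points, atom by atom. The two carbons, C8 then C3, carry a charge of 0.21 e on C8 at the transition state of path 1 and a charge of -0.30 e on C3. In the other orientation the same two carbons carry a charge of 0.14 e on C8 at the transition state of path 2 and a charge of -0.29 e on C3. Turning to the nitrogen end with the methoxycarbonyl group, the charge on N7 at the transition state of path 1, -0.31 e, is more negative than that at the transition state of path 2, -0.23 e. At the methyl-bearing end of the chain, the charge on N4 at the transition state of path 1, -0.13 e, is more positive than that at the transition state of path 2, -0.17 e. Does the charge on N4 at the transition state go along with the barrier in this pair?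

In this pair the lower barrier in electronic energy above the separated molecules at ωB97M-V/def2-TZVP//B3LYP-D3(BJ)/def2-SVP in the gas phase goes with the more negative charge on N4 at the transition state.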